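What is the barrier of the step `O=C1CC[N+:2](=[CH2:5])[N-:9]1.C[Si](C)(C)[C:8]#[CH:6]>>C[Si](C)(C)[C:8]1=[CH:6][N:9]2C(=O)CC[N:2]2[CH2:5]1`, and in which kind of energy and from which starting point is it counted?

On the left, the methylene end C5 is double-bonded to the positively charged N2, and the negatively charged N9 stands next to the carbonyl group. In the alkyne, C8 carries the trimethylsilyl group and C6 carries a hydrogen. The bond C5-C8 forms and the bond N9-C6 forms, while C5-N2 drops to a single bond and C8-C6 drops to a double bond. The step drawn here, read from left to right, is a 1,3-dipolar cycloaddition of an azomethine imine to an alkyne.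

The forecaster reasoned that distorting the rigid, carbonyl-stabilised dipole would cost energy. The forecaster expected the alkyne to pay for bending its linear framework. The forecaster judged that the silyl group would be neither a strong donor nor a strong acceptor. The forecaster reasoned that the separated dipole was a high-energy species. It reasoned that pi bonding would be traded for sigma bonds, so the step should run downhill.

The setting, unless another is named: electronic energy, ωB97M-V/def2-TZVP//B3LYP-D3(BJ)/def2-SVP, the gas phase, with a barrier measured from the separated molecules. The calculation finds a barrier that comes to 7.8 kcal/mol above the separated molecules, in electronic energy at ωB97M-V/def2-TZVP//B3LYP-D3(BJ)/def2-SVP in the gas phase. The blind forecast of 17.0 kcal/mol for the barrier in electronic energy above the separated molecules at ωB97M-V/def2-TZVP//B3LYP-D3(BJ)/def2-SVP in the gas phase lies 9.2 kcal/mol over the calculated value.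

Zero-point energy brings a barrier that comes to 9.1 kcal/mol above the separated molecules, in electronic energy with zero-point energy at ωB97M-V/def2-TZVP//B3LYP-D3(BJ)/def2-SVP in the gas phase. Enthalpy yields a barrier that comes to 8.6 kcal/mol above the separated molecules, in enthalpy at ωB97M-V/def2-TZVP//B3LYP-D3(BJ)/def2-SVP in the gas phase. The next kind of energy is free energy, with a barrier that comes to 21.9 kcal/mol above the separated molecules, in free energy (harmonic, 1 atm) at ωB97M-V/def2-TZVP//B3LYP-D3(BJ)/def2-SVP in the gas phase.

The treatment of low modes after Grimme gives each vibration an entropy between that of a harmonic oscillator and that of a free rotor, the closer to the rotor the softer the vibration, while zero-point energy and enthalpy stay harmonic. Low modes handled this way give a barrier that comes to 22.4 kcal/mol above the separated molecules, in free energy (low modes after Grimme, 1 atm) at ωB97M-V/def2-TZVP//B3LYP-D3(BJ)/def2-SVP in the gas phase. Passing to the other standard state leaves a barrier that comes to 20.0 kcal/mol above the separated molecules, in free energy (harmonic, 1 M) at ωB97M-V/def2-TZVP//B3LYP-D3(BJ)/def2-SVP in the gas phase, and with the low modes after Grimme it leaves a barrier that comes to 20.5 kcal/mol above the separated molecules, in free energy (low modes after Grimme, 1 M) at ωB97M-V/def2-TZVP//B3LYP-D3(BJ)/def2-SVP in the gas phase.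

A second starting point brings a barrier that comes to 14.2 kcal/mol above the complex of the two partners, in electronic energy at ωB97M-V/def2-TZVP//B3LYP-D3(BJ)/def2-SVP in the gas phase. The corresponding free-energy figure is a barrier that comes to 16.0 kcal/mol above the complex of the two partners, in free energy (low modes after Grimme, 1 M) at ωB97M-V/def2-TZVP//B3LYP-D3(BJ)/def2-SVP in the gas phase.

The step leads to `C[Si](C)(C)C1=CN2C(=O)CCN2C1`. The path has a reaction energy of -46.7 kcal/mol between the minima at the two ends of the path, in electronic energy at ωB97M-V/def2-TZVP//B3LYP-D3(BJ)/def2-SVP in the gas phase. The geometry calculation has a reaction energy of -47.9 kcal/mol between the minima at the two ends of the path, in electronic energy at B3LYP-D3(BJ)/def2-SVP in the gas phase. The step has a reaction energy of -53.1 kcal/mol between the separate, relaxed molecules of the two sides, in electronic energy at ωB97M-V/def2-TZVP//B3LYP-D3(BJ)/def2-SVP in the gas phase. The blind forecast of -52.0 kcal/mol for the reaction energy in electronic energy between the separate, relaxed molecules of the two sides at ωB97M-V/def2-TZVP//B3LYP-D3(BJ)/def2-SVP in the gas phase lies 1.1 kcal/mol over the calculated value and counts as a hit.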